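`CC(=O)c1ccc([C:3](=O)[O:6]/[CH:2]=[CH:8]\[C:5](C)=[O:9])cc1>>CC(=O)c1ccc([C:3](=O)[O:9]/[C:5](C)=[CH:8]\[CH:2]=[O:6])cc1`

`C[C:5](=[O:9])/[CH:8]=[CH:2]\[O:6][C:3](=O)c1ccc([N+](=O)[O-])cc1>>C/[C:5]([O:9][C:3](=O)c1ccc([N+](=O)[O-])cc1)=[CH:8]/[CH:2]=[O:6]`

As drawn, from left to right, either reaction is a 1,5-shift of an acyl group between the two oxygens of an enol ester of a 1,3-dicarbonyl compound.

What stays the same in the 4-acetylphenyl member and the 4-nitrophenyl member is the reacting chain of five atoms: O6, C2, C8, C5 and O9. Each reactant is an enol ester. O6 is bonded to the acyl carbon C3 and to C2, C2 is joined by a double bond to C8, and C8 is bonded to C5. C5 carries a methyl group and a double bond to O9, a ketone oxygen. C3 carries its own carbonyl oxygen, which has no label, and an aryl ring.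

In both reactions O9-C3 forms and O6-C3 breaks, and the acyl group passes from one end of the chain to the other. Along the chain, as drawn, C2-O6 rises to a double bond, C8-C2 drops to a single bond, C5-C8 rises to a double bond and O9-C5 drops to a single bond.

The one group changed is the aryl group on C3, the atom that gains one bond and loses one. Its ring bears an acetyl group in the 4-acetylphenyl member and a nitro group in the 4-nitrophenyl member, para to the ring carbon bonded to C3. That substituent lies further off from the reacting atoms, and no bond of it changes as drawn.

Each product is again an enol ester, now through O9, with C5 carrying the methyl group and C2 an aldehyde carbon bearing O6.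

No lower barrier is named where the two lie within 1.0 kcal/mol; the numbers compared are electronic energies in the gas phase; a barrier means, for both members, the height above the reactant at its lowest located minimum; the energies at both levels rest on the geometries optimised at B3LYP-D3(BJ)/def2-SVP.

The 4-acetylphenyl member's barrier stands at 22.7 kcal/mol and the 4-nitrophenyl member's at 21.6 kcal/mol at M06-2X/def2-TZVP; the 4-nitrophenyl member's is the lower by 1.1 kcal/mol.

For the 4-acetylphenyl member the barrier at ωB97M-V/def2-TZVP is 20.0 kcal/mol, for the 4-nitrophenyl member it is 19.0 kcal/mol: the two lie 1.0 kcal/mol apart, too close to call.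

Between M06-2X/def2-TZVP and ωB97M-V/def2-TZVP the two barriers move by -2.7 kcal/mol (the 4-acetylphenyl member) and -2.6 kcal/mol (the 4-nitrophenyl member); the 4-nitrophenyl member's barrier less the 4-acetylphenyl member's makes a gap of -1.1 kcal/mol before the change and of -1.0 kcal/mol after, a move of 0.1 kcal/mol.

For the 311 pairs counted in this class, which 235 reactions make up, a barrier's move has a median size of 2.3 kcal/mol, a gap's move one of 0.2 kcal/mol, and eight of ten gaps move by no more than 0.4 kcal/mol; where the gap is called at M06-2X/def2-TZVP, in 170 pairs, the order holds at ωB97M-V/def2-TZVP in 158, turns in none and is too close to call in 12; this pair is one of those counted.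

For a further pair of this class, take the gap at M06-2X/def2-TZVP as the estimate of the gap at ωB97M-V/def2-TZVP, usually to within 0.4 kcal/mol; a barrier by itself moves by 2.3 kcal/mol in the median, at least twice as far as a gap (0.2 kcal/mol); how true either level is lies outside these numbers.

This pair's own move of the gap, 0.1 kcal/mol, lies within the 0.4 kcal/mol that covers eight cases of ten; the 4-nitrophenyl member has the lower barrier at M06-2X/def2-TZVP; at ωB97M-V/def2-TZVP the two are too close to call.

How often such an estimate holds was counted on some computed cases of the class; for further cases it may hold less often.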